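In `C/[N:7]=[CH:1]/N.C=[CH:9][NH:4]N>>C=[CH:9][N:7](C)[C@H:1](N)[NH:4]N`, C1 carries an amino group and a hydrogen and is doubly bonded to N7, which carries a methyl group. On the other partner, N4 carries a hydrogen and an amino group, and its third neighbour is C9, the inner carbon of a vinyl group. Neither molecule bears a formal charge. In the product, N7 still holds its methyl group and N4 still holds its hydrogen and its amino group, and the vinyl group stands on N7. What must change can be read from these two sides: N4-C9 breaks, N7-C9 forms, C1-N4 forms, and C1-N7 drops to a single bond. The carbon-carbon double bond of the vinyl group is drawn on both sides, and C1 of the product bears four different neighbours. At the saddle point the reacting atoms C1, N4, C9 and N7 form a ring of four atoms.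

The saddle point and the minima on both sides were optimised at B3LYP-D3(BJ)/def2-SVP in the gas phase, and every other level here is a single point on those geometries. How high is the barrier at each level? And how far does each single point lie from the level that supplied the geometries?

What follows is electronic energy at B3LYP-D3(BJ)/def2-SVP in the gas phase wherever nothing else is named, with each barrier counted from the separated molecules. The passage over the saddle point costs a barrier of 57.5 kcal/mol in electronic energy above the separated molecules at B3LYP-D3(BJ)/def2-SVP in the gas phase. The first of the single points gives a barrier of 64.5 kcal/mol in electronic energy above the separated molecules at B3LYP/def2-SVP//B3LYP-D3(BJ)/def2-SVP in the gas phase. Next comes a barrier of 58.0 kcal/mol in electronic energy above the separated molecules at M06-2X/def2-TZVP//B3LYP-D3(BJ)/def2-SVP in the gas phase. The third single point yields a barrier of 57.4 kcal/mol in electronic energy above the separated molecules at ωB97M-V/def2-TZVP//B3LYP-D3(BJ)/def2-SVP in the gas phase.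

Now each single point is set against the reference, in the same order. In electronic energy in the gas phase, the change from B3LYP-D3(BJ)/def2-SVP to B3LYP/def2-SVP//B3LYP-D3(BJ)/def2-SVP raises the barrier, counted from the separated molecules, by 6.9 kcal/mol. For the second single point, in electronic energy in the gas phase, the change from B3LYP-D3(BJ)/def2-SVP to M06-2X/def2-TZVP//B3LYP-D3(BJ)/def2-SVP moves the barrier, counted from the separated molecules, by 0.4 kcal/mol, which counts as about the same. For the third, in electronic energy in the gas phase, the change from B3LYP-D3(BJ)/def2-SVP to ωB97M-V/def2-TZVP//B3LYP-D3(BJ)/def2-SVP moves the barrier, counted from the separated molecules, by 0.2 kcal/mol, which counts as about the same.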